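Start with what you can read off the drawing: `FC(F)(F)[C:7]1=[CH:9][CH:8]=[CH:4][C@H:6]1[SiH3:5]>>FC(F)(F)[C:7]1=[CH:6][C@H:4]([SiH3:5])[CH:8]=[CH:9]1`. The ring has five members. Read round it on the left: C6, C7, C9, C8, C4. The silyl group sits on C6, the one saturated ring carbon. Right beside C6 stands C7, which carries the trifluoromethyl group. On the other side of C6 lies C4, a ring carbon with one hydrogen, doubly bonded to C8. Now look at the right-hand side. Si5 sits on C4, C6 is doubly bonded to C7, and C8 is doubly bonded to C9. The trifluoromethyl group is on C7 on both sides.

What has to change? Si5-C6 breaks and Si5-C4 forms. C6-C7 rises to a double bond, and C8-C9 rises to a double bond. C4-C8 drops to a single bond, and C9-C7 drops to a single bond.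

The step drawn here, read from left to right, is a [1,5]-sigmatropic shift of a silyl group around a cyclopentadiene ring.

What would you expect from the structures alone? The forecaster reasoned that the diffuse valence orbitals of silicon would let it bridge C4 and C6. The forecaster pictured the transition state as a silicon cation hovering over the ring, with extra negative charge spread over all five carbons. It reasoned that silicon bonded to both carbons would make Si5-C6 and Si5-C4 change together, with neither bond leading. The forecaster expected one smooth stage through a single transition state, with no intermediate of any kind. The forecaster mistook C4 and C6 for equivalent ring positions, though only C6 stands beside the carbon that carries the trifluoromethyl group, and so judged that a silicon bridging them would make the transition state central. The forecaster argued that the trifluoromethyl group would stabilise the bridged structure through that ring charge. The forecaster expected a facile shift, with the barrier brought down somewhat by that group. Keep those expectations in mind as you walk the path from the reactant end.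

Barriers are counted from the minimum at the reactant end of the path; unless something else is named they are given in electronic energy, in the gas phase, at B3LYP-D3(BJ)/def2-SVP. Bond orders are Wiberg bond orders in the IAO basis.

Put your eye on the silicon and its two ring carbons: how far is Si5 from each of them, and how strongly is it bonded? 1% into the stretch of the path in which the bonds change, the electronic energy at B3LYP-D3(BJ)/def2-SVP in the gas phase stands at 2.5 kcal/mol above the minimum at the reactant end of the path; Si5-C4 is 2.59 Å long (bond order 0.07), Si5-C6 is 1.95 Å long (0.77).

Next, look for the top of the climb. Where does the transition state lie? The transition state lies at 45% of the stretch of the path in which the bonds change. The blind forecast that the transition state would be central holds: judged by how far the bond changes have come, the transition state is central.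

How high is that top? The climb comes out as a barrier in electronic energy above the minimum at the reactant end of the path at B3LYP-D3(BJ)/def2-SVP in the gas phase that comes to 14.4 kcal/mol. Beside it stands a barrier in electronic energy above the minimum at the reactant end of the path at ωB97M-V/def2-TZVP//B3LYP-D3(BJ)/def2-SVP in the gas phase that comes to 12.4 kcal/mol. On the height of the climb, the blind forecast of 12.0 kcal/mol for the barrier in electronic energy above the minimum at the reactant end of the path at B3LYP-D3(BJ)/def2-SVP in the gas phase was 2.4 kcal/mol too low.

Now check the distances from Si5 again, and read the two bond orders beside them. 50% into the stretch of the path in which the bonds change, the electronic energy at B3LYP-D3(BJ)/def2-SVP in the gas phase stands at 13.9 kcal/mol above the minimum at the reactant end of the path; Si5-C4 is 2.11 Å long (bond order 0.51), Si5-C6 is 2.22 Å long (0.32). At 50% of that stretch the path is not yet at its end: the energy there lies 12.7 kcal/mol above the minimum at the product end of the path. The whole step has a 1.2 kcal/mol reaction energy in electronic energy between the minima at the two ends of the path at B3LYP-D3(BJ)/def2-SVP in the gas phase.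

Do the two silicon bonds change in step? Si5-C4 reaches half of its change at 45% of the stretch of the path in which the bonds change, and Si5-C6 reaches half of its change at 44% of that stretch. The blind forecast that the two bonds would change together along the path is left without a verdict here.

And what is the overall shape of the path? The forecast that the path would run in one stage holds: the path has a single stage.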